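Study note on one step, drawn with labels: `C=[C:2]([CH:4]=O)[C:5](=O)[CH2:3]C>>C=[C:2]([C:5](=O)[CH:4]=O)[CH2:3]C`.

The forecaster's first thought was of a single concerted event in which two groups trade places across the bond joining C2 and C5. The forecaster pictured the formyl carbon C4 moving from C2 over to C5 and the methylene carbon C3 of the ethyl group moving from C5 over to C2.

Now the drawing itself. In the reactant, C2 is an alkene carbon carrying the terminal methylene, the formyl group through C4 and the ketone carbon C5. The ketone carbon C5 also carries the ethyl group through C3. In the product, C2 keeps its terminal methylene and carries the ethyl group, and C5 keeps its oxygen and carries the formyl group. Two bonds form, C3-C2 and C5-C4. Two bonds break, C3-C5 and C2-C4. The reacting atoms C2, C4, C5 and C3 form a ring of four atoms at the transition state.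

Back to the forecast. The forecaster reasoned that both migrating carbons would have to sit in bridging positions at once, each with partial bonds to both ends. It argued that such a double shift would be intrinsically costly. The formyl carbon C4 was expected to bridge through its pi system and to migrate more willingly than an ordinary alkyl group. The forecaster judged the saturated carbon C3 to be the expensive part and expected a hypervalent-like bridge there. It concluded that the barrier would exceed what a single acyl shift costs. The forecaster reasoned that swapping a formyl and an ethyl between these two carbons would leave the two ends close in energy and that the transition state would be central. Both breaking bonds should be stretched at that point. C2-C4 was expected to be the shorter of the two with the formyl carbon bridging, and C3-C5 would be the longer with the saturated carbon moving.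

Now the calculation. Unless something else is named, an energy here is an electronic energy at B3LYP-D3(BJ)/def2-SVP in the gas phase, and a barrier is counted from the minimum at the reactant end of the path. The climb comes out in three figures on the same structures. The calculation gives a 96.7 kcal/mol barrier in electronic energy above the minimum at the reactant end of the path at M06-2X/def2-TZVP//B3LYP-D3(BJ)/def2-SVP in the gas phase. Next comes a 97.5 kcal/mol barrier in electronic energy above the minimum at the reactant end of the path at ωB97M-V/def2-TZVP//B3LYP-D3(BJ)/def2-SVP in the gas phase. Last stands a 97.9 kcal/mol barrier in electronic energy above the minimum at the reactant end of the path at B3LYP-D3(BJ)/def2-SVP in the gas phase. The blind forecast of 55.0 kcal/mol for the barrier in electronic energy above the minimum at the reactant end of the path at B3LYP-D3(BJ)/def2-SVP in the gas phase was 42.9 kcal/mol too low.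

The saddle point has a single imaginary frequency of 371i cm-1. On to the geometry, one breaking bond at a time. The optimised structures have C3-C5 measuring 1.51 Å at the reactant end of the path and C3-C5 measuring 1.72 Å at the transition state. The forecast of 2.15 Å for C3-C5 was 0.43 Å too long. The other breaking bond appears with C2-C4 measuring 1.49 Å at the reactant end of the path and C2-C4 measuring 2.42 Å at the transition state. The forecast of 2.05 Å for C2-C4 was 0.37 Å too short. The two forming bonds show C3-C2 measuring 2.31 Å and C5-C4 measuring 1.64 Å. For comparison, the computed path ends with C3-C2 measuring 1.51 Å at the product end of the path and C5-C4 measuring 1.54 Å.

Now for bond orders and charges: by bond order is meant the Wiberg bond order in the IAO basis, by charge the IAO charge. The breaking pair stands at a C3-C5 bond order of 0.65 at the transition state and a C2-C4 bond order of 0.10. The forming pair stands at a C3-C2 bond order of 0.21 and a C5-C4 bond order of 0.73. The charge on the alkene carbon goes from -0.10 e on C2 at the reactant end of the path to 0.13 e on C2 at the transition state. The ketone carbon has 0.37 e on C5 at the reactant end of the path and 0.21 e on C5 at the transition state. Back to the motion at the saddle point: of the stretching of the four forming and breaking bonds in the imaginary mode, C3-C5 makes up 57%.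

Last question: how far has each bond come? C3-C2 has made 20% of its change in bond order at the transition state, and C5-C4 has made 78% of its change in bond order. C3-C5 has made 34% of its change in bond order, and C2-C4 has made 91% of its change in bond order. The four bonds give a synchronicity of 0.66 at the transition state. On average the four forming and breaking bonds stand at 56% of their change in bond order at the transition state. The blind forecast that the transition state would be central holds: the transition state is central.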